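Start with the groups around the reacting atoms in `C/[N:6]=[C:5](\C)[O:7][C:2](=O)c1c(F)c(F)c(F)c(F)c1F>>C[N:6]([C:5](C)=[O:7])[C:2](=O)c1c(F)c(F)c(F)c(F)c1F`. N6 carries a methyl group and is double-bonded to C5. C5 carries a second methyl group and is singly bonded to O7. O7 is joined to C2, and C2 bears a carbonyl oxygen and a pentafluorophenyl group. Now compare the two sides. What must change? N6-C2 forms and O7-C2 breaks. You can also see that C5-O7 rises to a double bond and C5-N6 drops to a single bond.

As drawn, from left to right, this step is a Mumm rearrangement.

What would you predict from the drawing alone? From the structures one would expect N6 to attack C2 with its lone pair and O7 to let go of C2 in the same motion. To the forecaster, squeezing N6, C5, O7 and C2 into one tight arrangement would cost a fair amount of energy. The forecaster expected the pentafluorophenyl group to make C2 a good electrophile and to make O7 easier to detach. The forecaster concluded that this help would be set against the geometric cost, and that the cost would still show in the barrier.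

And how far down should the step go? The forecaster reasoned that moving the double bond from C5-N6 to C5-O7 should pay, and that the lone pair on N6 would then spread over two carbonyl groups. The step was expected to run clearly downhill.

How high is the climb, then? One convention comes now: barriers are counted from the reactant at its lowest located minimum; unless something else is named they are given in electronic energy, in the gas phase, at ωB97M-V/def2-TZVP//B3LYP-D3(BJ)/def2-SVP. For this saddle point the calculation gives a barrier of 18.5 kcal/mol in electronic energy above the reactant at its lowest located minimum at ωB97M-V/def2-TZVP//B3LYP-D3(BJ)/def2-SVP in the gas phase. The blind forecast of 28.0 kcal/mol for the barrier in electronic energy above the reactant at its lowest located minimum at ωB97M-V/def2-TZVP//B3LYP-D3(BJ)/def2-SVP in the gas phase was 9.5 kcal/mol too high.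

From where else can you count? The minimum at the reactant end of the path is a starting point of its own, and from there the computed result is a barrier of 18.5 kcal/mol in electronic energy above the minimum at the reactant end of the path at ωB97M-V/def2-TZVP//B3LYP-D3(BJ)/def2-SVP in the gas phase.

Next, keep the geometries and change the level. On the geometries optimised at B3LYP-D3(BJ)/def2-SVP, the saddle point's and those of the minima on both sides, the barrier in electronic energy above the reactant at its lowest located minimum in the gas phase comes to 18.3 kcal/mol at B3LYP-D3(BJ)/def2-SVP, 17.5 kcal/mol at B3LYP/6-31G(d), 18.4 kcal/mol at B3LYP-D3(BJ)/6-31G(d), 18.3 kcal/mol at ωB97X-D/def2-SVP and 18.5 kcal/mol at ωB97M-V/def2-TZVP. How far does each sit from the geometry's own level? In electronic energy in the gas phase, the change from B3LYP-D3(BJ)/def2-SVP to B3LYP/6-31G(d)//B3LYP-D3(BJ)/def2-SVP moves the barrier, counted from the reactant at its lowest located minimum, by 0.8 kcal/mol, which counts as about the same. Next, in electronic energy in the gas phase, the change from B3LYP-D3(BJ)/def2-SVP to B3LYP-D3(BJ)/6-31G(d)//B3LYP-D3(BJ)/def2-SVP moves the barrier, counted from the reactant at its lowest located minimum, by 0.1 kcal/mol, which counts as about the same. Finally, in electronic energy in the gas phase, the change from B3LYP-D3(BJ)/def2-SVP to ωB97X-D/def2-SVP//B3LYP-D3(BJ)/def2-SVP moves the barrier, counted from the reactant at its lowest located minimum, by 0.0 kcal/mol, which counts as about the same.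

Where does the step lead? The path ends with a reaction energy in electronic energy between the minima at the two ends of the path at ωB97M-V/def2-TZVP//B3LYP-D3(BJ)/def2-SVP in the gas phase that comes to -17.8 kcal/mol. The same path shows a reaction energy in electronic energy between the minima at the two ends of the path at B3LYP-D3(BJ)/def2-SVP in the gas phase that comes to -19.4 kcal/mol. The two sides show a reaction energy in electronic energy between the separate, relaxed molecules of the two sides at ωB97M-V/def2-TZVP//B3LYP-D3(BJ)/def2-SVP in the gas phase that comes to -17.8 kcal/mol. The blind forecast of -18.0 kcal/mol for the reaction energy in electronic energy between the separate, relaxed molecules of the two sides at ωB97M-V/def2-TZVP//B3LYP-D3(BJ)/def2-SVP in the gas phase was 0.2 kcal/mol too low, which counts as a hit.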